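The drawing `COC(=O)C[N+:5](=[CH2:2])[O-:6].CC/[CH:7]=[CH:4]/C=O>>CC[C@H:7]1[CH2:2][N:5](CC(=O)OC)[O:6][C@@H:4]1C=O` places the groups at the reacting atoms: in the nitrone, C2 is a methylene end doubly bonded to N5, N5 bears a formal positive charge and carries, beside O6, a methylene group linked to a methyl ester, and O6 bears a formal negative charge. In the alkene, C7 carries an ethyl group and one hydrogen, C4 carries a formyl group and one hydrogen, and the double bond C7-C4 is drawn trans. As drawn, from left to right, this step is a 1,3-dipolar cycloaddition of a nitrone to an alkene. The product is one molecule with a saturated five-membered ring of C2, N5, O6, C4 and C7. Two bonds form: C2-C7 joins the methylene end of the nitrone to the ethyl-bearing alkene carbon, and O6-C4 joins the nitrone oxygen to the formyl-bearing alkene carbon. C2-N5 drops to a single bond, and C7-C4 drops to a single bond. N5 and O6 bear no formal charge in the product, and the methylene group with the ester on N5 stands outside the ring. On the product side C4 is bonded to O6, C7, the formyl group and one hydrogen, C7 is bonded to C2, C4, the ethyl group and one hydrogen, and both are stereocentres with a configuration drawn. The geometries come from B3LYP-D3(BJ)/def2-SVP and stay the same at both levels; a reaction energy is the difference between the separate, relaxed molecules of the two sides; the comparison is of electronic energies in the gas phase. The reaction energy of this step is -30.6 kcal/mol at B3LYP-D3(BJ)/def2-SVP, -21.1 kcal/mol at B3LYP-D3(BJ)/def2-TZVP: a shift of +9.5 kcal/mol. Among the 482 steps counted for this class, the shift has a median of +7.3 kcal/mol, eight of ten from +6.2 kcal/mol to +8.4 kcal/mol; this step, one of those counted, lies over that span. For a further step of this class, the estimate of the reaction energy at B3LYP-D3(BJ)/def2-TZVP is the value at B3LYP-D3(BJ)/def2-SVP plus 7.3 kcal/mol; the margin is 1.1 kcal/mol, as far as that span reaches from the median; the margin tells how well the one level can stand in for the other in this class, not how accurate either is. For this step the rule yields -30.6 kcal/mol plus 7.3 kcal/mol, that is -23.3 kcal/mol, where B3LYP-D3(BJ)/def2-TZVP gives -21.1 kcal/mol; 2.2 kcal/mol apart, outside the margin. With the geometries unchanged, a better level, ωB97M-V/def2-TZVP, gives this step a reaction energy of -32.7 kcal/mol.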